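I begin with what is drawn. `C1CC[CH:7]=[N+:6]([O-:5])C1.C/[CH:9]=[N:3]/C>>C[C@H:9]1[O:5][N:6]2CCCC[C@@H:7]2[N:3]1C` On the left stands a six-membered ring with one nitrogen in it. Its N6 carries a formal positive charge and bears O5, which carries a formal negative charge. N6 is doubly bound to C7, and C7 bears one hydrogen and a ring methylene. N6 also holds another ring methylene. The partner is an open chain. Its C9 bears a methyl group and a hydrogen, and it is doubly bound to N3, which bears a methyl group of its own.

The step drawn here, read from left to right, is a 1,3-dipolar cycloaddition of a nitrone to an imine.

Two bonds form: C7-N3 and O5-C9. C7-N6 drops to a single bond, and N3-C9 drops to a single bond. The product holds a five-membered ring fused to the six-membered one. The transition state has the exo shape.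

Now the height of this step. How high does the saddle point stand? From which zero do I count it? How much does the number move with the level of theory? What does a solvent do to it?

I need a convention before I name any energy. Unless the sentence names something else, read every energy as electronic energy at ωB97M-V/def2-TZVP on geometries from B3LYP-D3(BJ)/def2-SVP in the gas phase and every barrier as measured from the separated molecules. The calculation finds an 8.1 kcal/mol barrier in electronic energy above the separated molecules at ωB97M-V/def2-TZVP//B3LYP-D3(BJ)/def2-SVP in the gas phase. I write that down and turn to the zero.

The two partners also form a complex. That minimum at the reactant end of the path is a starting point of its own. The same saddle point carries a 15.3 kcal/mol barrier in electronic energy above the complex of the two partners at ωB97M-V/def2-TZVP//B3LYP-D3(BJ)/def2-SVP in the gas phase. How far apart do the two zeros lie at the level of the geometries? Counted from the complex of the two partners the barrier in electronic energy at B3LYP-D3(BJ)/def2-SVP in the gas phase is 9.1 kcal/mol higher than counted from the separated molecules. The depth of the complex is no sharp number here: in a double-zeta basis close partners borrow each other's basis functions, and that lowers both the complex and the transition state by a few kcal/mol against the separated molecules.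

Now I hold the structures fixed and change only the level. Level after level on the same structures (the saddle point and the minima on both sides, from B3LYP-D3(BJ)/def2-SVP), the barrier in electronic energy above the separated molecules in the gas phase reads 4.4 kcal/mol at B3LYP-D3(BJ)/def2-SVP, 14.0 kcal/mol at B3LYP/6-31G(d), 7.3 kcal/mol at M06-2X/6-311+G(d,p), 10.6 kcal/mol at ωB97X-D/def2-TZVP and 8.1 kcal/mol at ωB97M-V/def2-TZVP. Three of these levels have a shift of their own against the level of the geometries. I take them in turn. With B3LYP-D3(BJ)/def2-SVP as the reference, B3LYP/6-31G(d)//B3LYP-D3(BJ)/def2-SVP gives a barrier, counted from the separated molecules, that is 9.6 kcal/mol higher, in electronic energy in the gas phase. Next, with B3LYP-D3(BJ)/def2-SVP as the reference, M06-2X/6-311+G(d,p)//B3LYP-D3(BJ)/def2-SVP gives a barrier, counted from the separated molecules, that is 2.9 kcal/mol higher, in electronic energy in the gas phase. Then, with B3LYP-D3(BJ)/def2-SVP as the reference, ωB97X-D/def2-TZVP//B3LYP-D3(BJ)/def2-SVP gives a barrier, counted from the separated molecules, that is 6.2 kcal/mol higher, in electronic energy in the gas phase.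

Last comes the medium. I go back to the level of the geometries and put a continuum around the molecules. Two solvents, two continuum models each. Going from the gas phase to a conductor-like polarizable continuum model of toluene at B3LYP-D3(BJ)/def2-SVP, in electronic energy, raises the barrier, counted from the separated molecules, by 2.2 kcal/mol, and going from the gas phase to the SMD (solvation model based on density) continuum model of toluene at B3LYP-D3(BJ)/def2-SVP, in electronic energy, raises the barrier, counted from the separated molecules, by 2.4 kcal/mol. For the other solvent, going from the gas phase to a conductor-like polarizable continuum model of acetonitrile at B3LYP-D3(BJ)/def2-SVP, in electronic energy, raises the barrier, counted from the separated molecules, by 4.2 kcal/mol, and going from the gas phase to the SMD (solvation model based on density) continuum model of acetonitrile at B3LYP-D3(BJ)/def2-SVP, in electronic energy, raises the barrier, counted from the separated molecules, by 3.6 kcal/mol.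

One question remains: where does the step lead? The step has a reaction energy of -12.8 kcal/mol in electronic energy between the minima at the two ends of the path at B3LYP-D3(BJ)/def2-SVP in the gas phase. It also has a reaction energy of -18.0 kcal/mol in electronic energy between the minima at the two ends of the path at ωB97M-V/def2-TZVP//B3LYP-D3(BJ)/def2-SVP in the gas phase.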